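`C/[N+:5]([O-:1])=[CH:6]/c1ccccc1Cl.FC[C:8]#[CH:2]`

Student: How high is the climb when this nitrone and this alkyne join into a ring, and where on the path does the transition state lie?

Tutor: Let us begin with the bonds. Two new bonds have to be made, C6-C2 and O1-C8, and no bond in the drawing breaks. C6-N5 drops to a single bond. C2-C8 goes from a triple to a double bond.

Written out with its labels, the step is `C/[N+:5]([O-:1])=[CH:6]/c1ccccc1Cl.FC[C:8]#[CH:2]>>C[N:5]1[O:1][C:8](CF)=[CH:2][C@@H:6]1c1ccccc1Cl`. The step drawn here, read from left to right, is a 1,3-dipolar cycloaddition of a nitrone to an alkyne.

Read the left side atom by atom. N5 carries a methyl group and a positive formal charge, and it is joined to C6 by a double bond. O1 is bonded to N5 by a single bond and bears a negative formal charge. C6 bears one hydrogen and the benzene ring with its chlorine. The partner is a chain of three carbons: C2 is the terminal alkyne carbon with its hydrogen, and C8 carries the fluoromethyl group.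

On the right side the formal charges are gone. The product holds a five-membered ring. Going round it, we meet N5, O1, C8, C2 and C6, and the one double bond of the ring lies between C8 and C2. The methyl group stays on N5, the fluoromethyl group on C8 and the chlorinated ring on C6.

Now we follow the path from the reactant end. Unless something else is named, an energy here is an electronic energy at B3LYP-D3(BJ)/def2-SVP in the gas phase and a barrier is counted from the complex of the two partners. The bond orders are of Wiberg's kind, in the IAO basis. The path has a single stage.

Look at the atom pairs C6 and C2, and O1 and C8: once 25% of the stretch of the path in which the bonds change lies behind, the electronic energy at B3LYP-D3(BJ)/def2-SVP in the gas phase has come to 13.1 kcal/mol above the complex of the two partners; C6-C2 measures 2.34 Å (bond order 0.18), O1-C8 measures 2.27 Å (0.16).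

Where does the transition state lie? The transition state comes at 41% of the stretch of the path in which the bonds change.

And how high is that saddle point? The calculation finds a barrier of 15.8 kcal/mol at B3LYP-D3(BJ)/def2-SVP in the gas phase, in electronic energy, above the complex of the two partners, alongside a barrier of 17.9 kcal/mol at ωB97M-V/def2-TZVP//B3LYP-D3(BJ)/def2-SVP in the gas phase, in electronic energy, above the complex of the two partners.

How far have the two forming bonds come at the transition state? The two forming bonds have made 33% of their change in bond order at the transition state, on average: by that measure (under 40% early, over 60% late) it is early; where it lies on the way, in per cent of the stretch, is another measure.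

Now look once more at C6-C2 and O1-C8: once 50% of the stretch of the path in which the bonds change lies behind, the electronic energy at B3LYP-D3(BJ)/def2-SVP in the gas phase has come to 14.6 kcal/mol above the complex of the two partners; C6-C2 measures 2.03 Å (bond order 0.50), O1-C8 measures 2.02 Å (0.42).

From the point at 50% of that stretch the energy has 53.2 kcal/mol yet to fall to the minimum at the product end of the path. The calculation gives a reaction energy of -38.6 kcal/mol at B3LYP-D3(BJ)/def2-SVP in the gas phase, in electronic energy, between the minima at the two ends of the path.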